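`C[CH2:7][OH:9].CC(C)[N:1]=[CH2:6]`

Which groups sit on the reacting atoms? N1 of the imine carries an isopropyl group in `[CH2:6]=[N:1]C(C)C` and a 2-fluorophenyl ring in `[CH2:6]=[N:1]c1ccccc1F`, while C6 at the other end of the double bond is a plain methylene end. The partner in both cases is ethanol, `C[CH2:7][OH:9]`, with H7 on C7 and H9 on O9. For the isopropyl member the step is drawn as `C[CH2:7][OH:9].CC(C)[N:1]=[CH2:6]>>C[CH:7]=[O:9].CC(C)[NH:1][CH3:6]`. Two bonds form, H7-C6 and H9-N1, and two break, H7-C7 and O9-H9. The products are `CC=O` and the amine `CNC(C)C`, or `CNc1ccccc1F` in the 2-fluorophenyl member. The one change therefore sits on an atom that gains a bond.

What might that group do to the barrier? The forecaster reasoned that moving H7 as a hydride would be the demanding part. It reasoned that an aryl ring with an ortho fluorine would pull electron density out of the carbon-nitrogen double bond and make C6 a better hydride acceptor. The forecaster expected the isopropyl group to do the opposite. It thought that the aryl ring would make N1 less eager to take H9. It judged that hydride acceptance would outweigh this. The forecaster expected the 2-fluorophenyl member to have the lower barrier, and it guessed a size for the gap.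

Unless something else is named, barriers are counted from the separated molecules and given in electronic energy, in the gas phase, at ωB97M-V/def2-TZVP//B3LYP-D3(BJ)/def2-SVP. The blind forecast that the 2-fluorophenyl member would have the lower barrier holds: the barrier in electronic energy above the separated molecules at ωB97M-V/def2-TZVP//B3LYP-D3(BJ)/def2-SVP in the gas phase for the 2-fluorophenyl member, 26.5 kcal/mol, is lower than that for the isopropyl member, 28.7 kcal/mol. On the size of the gap, the blind forecast of 3.0 kcal/mol for the gap by which the 2-fluorophenyl member would lie below the other, both barriers taken in electronic energy above the separated molecules at ωB97M-V/def2-TZVP//B3LYP-D3(BJ)/def2-SVP in the gas phase, came out 0.8 kcal/mol too large, which counts as a hit. Between the two members, the barrier in electronic energy above the separated molecules at ωB97M-V/def2-TZVP//B3LYP-D3(BJ)/def2-SVP in the gas phase of the 2-fluorophenyl member lies 2.2 kcal/mol below that of the isopropyl member. And the barriers at the level of the geometries? The barrier in electronic energy above the separated molecules at B3LYP-D3(BJ)/def2-SVP in the gas phase for the isopropyl member, 17.3 kcal/mol, is higher than that for the 2-fluorophenyl member, 15.6 kcal/mol.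

What has to be known next is what each transition state looks like. Bond orders are Wiberg bond orders in the IAO basis and charges are IAO charges, at B3LYP-D3(BJ)/def2-SVP. Where on the path do they stand? The transition state is central in both members.

The group stands on N1. The bond to ask about next is H9-N1. The isopropyl member has H9-N1 at 1.15 Å at the transition state of the isopropyl member, and the 2-fluorophenyl member has H9-N1 at 1.18 Å at the transition state of the 2-fluorophenyl member. What about the other end of the double bond? Here the calculation has H7-C6 at 1.54 Å at the transition state of the isopropyl member, against H7-C6 at 1.51 Å at the transition state of the 2-fluorophenyl member. And the remaining distance and the charges? The two members are about the same in the H7-C7 distance, the charge on H7, the charge on C7, the charge on O9, the charge on H9, the charge on C6 and the charge on N1, all at the transition state.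

How evenly do the bonds change within each member? O9-H9 and H9-N1 are about equally far along at the transition state of the isopropyl member, and at the transition state of the isopropyl member, H7-C6 is less advanced than H9-N1. Turning to the 2-fluorophenyl member, O9-H9 and H9-N1 are about equally far along at the transition state of the 2-fluorophenyl member, and at the transition state of the 2-fluorophenyl member, H7-C6 is less advanced than H9-N1.

Where does the step end? The reaction energy in electronic energy between the separate, relaxed molecules of the two sides at ωB97M-V/def2-TZVP//B3LYP-D3(BJ)/def2-SVP in the gas phase for the isopropyl member, -7.8 kcal/mol, is higher than that for the 2-fluorophenyl member, -14.3 kcal/mol.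

One bond remains, the one that H9 leaves. In the optimised structures, O9-H9 at the transition state of the 2-fluorophenyl member, 1.30 Å, is shorter than that bond at the transition state of the isopropyl member, 1.36 Å. Does the barrier go along with the O9-H9 distance here?

In this pair the lower barrier in electronic energy above the separated molecules at ωB97M-V/def2-TZVP//B3LYP-D3(BJ)/def2-SVP in the gas phase goes with the shorter O9-H9 distance at the transition state.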